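`O=[C:5]=[CH:4]F.CC(C)OC[CH:1]=[O:7]`

Notes for later, so I can pick this up cold. One position varies in this series: the group on C4, and four groups are tried there: fluoro, chloro, bromo and methyl. Everything else stays put. The partner in all four cases is the same aldehyde, `CC(C)OC[CH:1]=[O:7]`, whose carbonyl carbon C1 carries a methylene, then an ether oxygen, then an isopropyl group.

The four reactions, with labels on the reacting atoms, are `O=[C:5]=[CH:4]F.CC(C)OC[CH:1]=[O:7]>>CC(C)OC[C@@H:1]1[C@@H:4](F)[C:5](=O)[O:7]1` for fluoro, `O=[C:5]=[CH:4]Cl.CC(C)OC[CH:1]=[O:7]>>CC(C)OC[C@@H:1]1[C@@H:4](Cl)[C:5](=O)[O:7]1` for chloro, `O=[C:5]=[CH:4]Br.CC(C)OC[CH:1]=[O:7]>>CC(C)OC[C@H:1]1[C@H:4](Br)[C:5](=O)[O:7]1` for bromo and `C[CH:4]=[C:5]=O.CC(C)OC[CH:1]=[O:7]>>CC(C)OC[C@H:1]1[C@H:4](C)[C:5](=O)[O:7]1` for methyl.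

What all four share: the ketene supplies C4 and C5, and the aldehyde supplies C1 and its oxygen O7. Two bonds form, C4-C1 and C5-O7. C4-C5 drops to a single bond, and C1-O7 drops to a single bond. Neither of those two counts as a break, as each pair of atoms stays joined. The oxygen that C5 brings along stays on it as a carbonyl. Nothing in any of the drawn structures has a formal charge.

The product of the fluoro case, `CC(C)OC[C@H:1]1[O:7][C:5](=O)[C@@H:4]1F`, shows the outcome: a four-membered ring with one oxygen in it, a lactone. Walking round that ring from the oxygen gives O7, C5, C4, C1, and back to O7. C1 and C4 each keep their one hydrogen and each carry one group: the ether chain on C1, the varied group on C4. Both are drawn with stereo marks in the product.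

Reminder to self: the labels are the same in every case. C4 always means the carbon with the varied group, whatever that group is, and C5 always means the carbon that ends up as the carbonyl of the ring.

Where does the varied group sit relative to the reacting atoms? Directly on C4, an atom that takes a new bond, and next door to C5, the carbon that takes the other one. The aldehyde side is identical throughout. As drawn, the four fall into two groups. Fluoro, chloro and bromo put a halogen atom straight on C4, and methyl puts a carbon there. Within the halogen group the element changes going down one column of the periodic table, while the connectivity stays as it is.

The open questions are plain ones. How high is the climb for each group on C4? Do the three halogens sit close to one another, or does each stand apart? How does the step from a halogen to methyl compare with the steps among the halogens? And which other quantity changes from member to member along with the barrier: how far the bonds have come, how evenly they change, a length, the reaction energy?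

Convention for all energies in these notes: energies are given in electronic energy at ωB97M-V/def2-TZVP//B3LYP-D3(BJ)/def2-SVP in the gas phase, unless something else is named, and a barrier is counted from the separated molecules.

Now the climb itself. In rising order of the barrier in electronic energy above the separated molecules at ωB97M-V/def2-TZVP//B3LYP-D3(BJ)/def2-SVP in the gas phase: the fluoro member, 10.9 kcal/mol; the chloro member, 15.4 kcal/mol; the bromo member, 16.7 kcal/mol; the methyl member, 21.7 kcal/mol. The calculation has a range of 10.8 kcal/mol between the lowest and the highest value of the barrier in electronic energy above the separated molecules at ωB97M-V/def2-TZVP//B3LYP-D3(BJ)/def2-SVP in the gas phase in the series. The energies from the geometry step carry a range of 10.8 kcal/mol between the lowest and the highest value of the barrier in electronic energy above the separated molecules at B3LYP-D3(BJ)/def2-SVP in the gas phase in the series.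

Next, one quantity at a time, starting with the position of the saddle point on the path. For anything on bond changes, the bond orders are of Wiberg's kind, in the IAO basis, at B3LYP-D3(BJ)/def2-SVP. The transition state is early in all four members.

How far have the new bonds come at the transition state in each case, and do the four values spread out or bunch up? Here on average the two forming bonds stand at 32% of their change in bond order at the transition state of the fluoro member, and on average the two forming bonds stand at 35% of their change in bond order at the transition state of the chloro member. For the remaining two, on average the two forming bonds stand at 35% of their change in bond order at the transition state of the bromo member, while on average the two forming bonds stand at 39% of their change in bond order at the transition state of the methyl member.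

How evenly do the two new bonds grow in each case? The calculation has a synchronicity of 0.74 at the transition state of the fluoro member and a synchronicity of 0.78 at the transition state of the chloro member. Beside these stand a synchronicity of 0.80 at the transition state of the bromo member and a synchronicity of 0.78 at the transition state of the methyl member.

Then the actual distances. What is the separation across C4-C1 at the transition state? In rising order of the length of C4-C1 at the transition state: the bromo member, 2.33 Å, and the chloro member, 2.36 Å, about the same; the methyl member, 2.40 Å; the fluoro member, 2.47 Å.

Does that distance go along with the barrier here?

Among the four members, in three of the five pairs that differ in both, the lower barrier in electronic energy above the separated molecules at ωB97M-V/def2-TZVP//B3LYP-D3(BJ)/def2-SVP in the gas phase goes with the longer C4-C1 distance at the transition state, in the other two with the shorter: the two do not go one way together; in one further pair the barrier differs though that distance does not.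

The other new bond is C5-O7, between the ketene carbon and the aldehyde oxygen. In rising order of the length of C5-O7 at the transition state: the methyl member, 1.71 Å; the fluoro member, 1.76 Å, and the bromo member, 1.77 Å, and the chloro member, 1.77 Å, about the same.

Last quantity on my list: the energy of the whole step, from the two reactants to the four-membered ring. In rising order of the reaction energy in electronic energy between the separate, relaxed molecules of the two sides at ωB97M-V/def2-TZVP//B3LYP-D3(BJ)/def2-SVP in the gas phase: the fluoro member, -47.5 kcal/mol; the chloro member, -40.8 kcal/mol, and the bromo member, -39.9 kcal/mol, about the same; the methyl member, -37.6 kcal/mol.

Does the reaction energy go along with the barrier here?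

Among the four members, in every pair that differs in both, the lower barrier in electronic energy above the separated molecules at ωB97M-V/def2-TZVP//B3LYP-D3(BJ)/def2-SVP in the gas phase goes with the lower reaction energy between the separate, relaxed molecules of the two sides; in one further pair the barrier differs though the reaction energy does not.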